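Look at what sits on the reacting atoms in `CC/[N+:7](=[N:3]\C)[CH2-:6].[H]/N=[CH:5]/N>>[H]/N=[C:5](/N)[N:3](C)[N:7](CC)[CH3:6]`. On the first molecule, N7 carries an ethyl group and a methylene end, C6, and it is double-bonded to N3, which carries a methyl group. As drawn, N7 has a formal plus charge and C6 a formal minus charge. On the partner, C5 carries one hydrogen, H5, an amino group and a doubly bonded nitrogen with its own hydrogen.

Now compare the product. C5 has kept its two nitrogens, but H5 has gone and N3 has taken its place. The former H5 now sits on C6, which has become a methyl group. The formal charges are gone too. So two bonds form, N3-C5 and C6-H5, and one breaks, C5-H5. N3-N7 drops to a single bond. At the saddle point the reacting atoms form a ring of five atoms: C6, N7, N3, C5 and H5.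

The saddle point and the minima on both sides were optimised at B3LYP-D3(BJ)/def2-SVP. What does it cost to reach that saddle point from the two starting molecules? And how much does the answer depend on the level of theory? Three other levels were applied as single points on those geometries.

For the energies, barriers are counted from the separated molecules; unless something else is named they are given in electronic energy, in the gas phase, at B3LYP-D3(BJ)/def2-SVP.

The first of the three levels has the same basis set as the geometry's own. In electronic energy in the gas phase, the change from B3LYP-D3(BJ)/def2-SVP to B3LYP/def2-SVP//B3LYP-D3(BJ)/def2-SVP raises the barrier, counted from the separated molecules, by 6.1 kcal/mol.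

The other two levels differ in both functional and basis set. Taking them in turn, in electronic energy in the gas phase, the change from B3LYP-D3(BJ)/def2-SVP to M06-2X/def2-TZVP//B3LYP-D3(BJ)/def2-SVP raises the barrier, counted from the separated molecules, by 7.0 kcal/mol. For the last of the three, in electronic energy in the gas phase, the change from B3LYP-D3(BJ)/def2-SVP to ωB97M-V/def2-TZVP//B3LYP-D3(BJ)/def2-SVP raises the barrier, counted from the separated molecules, by 6.1 kcal/mol.

Now the barriers themselves, in the same order. The figure that all three shifts start from is a barrier in electronic energy above the separated molecules at B3LYP-D3(BJ)/def2-SVP in the gas phase that comes to 23.9 kcal/mol. The first single point gives this step a barrier in electronic energy above the separated molecules at B3LYP/def2-SVP//B3LYP-D3(BJ)/def2-SVP in the gas phase that comes to 30.0 kcal/mol. The second gives it a barrier in electronic energy above the separated molecules at M06-2X/def2-TZVP//B3LYP-D3(BJ)/def2-SVP in the gas phase that comes to 31.0 kcal/mol. The third gives it a barrier in electronic energy above the separated molecules at ωB97M-V/def2-TZVP//B3LYP-D3(BJ)/def2-SVP in the gas phase that comes to 30.0 kcal/mol.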